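How does this methoxy furan join this aldehyde, and what barrier does each way of joining have? Let us start from the drawings. The furan is `CO[c:4]1[cH:2][cH:8]o[cH:7]1`. Its ring oxygen links C7 and C8, the two carbons that can take new bonds. C7 stands next to C4, which carries the methoxy group, while C8 has the unsubstituted C2 as its neighbour. The aldehyde is `CN(C)C(=O)C[CH:6]=[O:3]`. Its carbonyl carbon C6 is double-bonded to O3 and carries a methylene group that leads on to the dimethylamide group.

Now the fork. The two ring ends can meet C6 and O3 in two ways. The exo para path is drawn as `CO[c:4]1[cH:2][cH:8]o[cH:7]1.CN(C)C(=O)C[CH:6]=[O:3]>>CO[C:4]1=[CH:2][C@H:8]2O[C@@H:7]1[O:3][C@@H:6]2CC(=O)N(C)C`, and here C8-C6 and C7-O3 form. The endo para path forms the same two bonds and gives `COC1=C[C@@H]2O[C@H]1O[C@@H]2CC(=O)N(C)C`. The endo meta path is drawn as `CO[c:4]1[cH:2][cH:8]o[cH:7]1.CN(C)C(=O)C[CH:6]=[O:3]>>CO[C:4]1=[CH:2][C@@H:8]2O[C@H:7]1[C@H:6](CC(=O)N(C)C)[O:3]2`, and here C7-C6 and C8-O3 form. The exo meta path forms those same two bonds and gives `CO[C:4]1=[CH:2][C@@H:8]2O[C@H:7]1[C@@H:6](CC(=O)N(C)C)[O:3]2`. Para and meta name the pairing; endo and exo name two shapes of the transition state within each pairing. On every path C6-O3, C4-C7 and C2-C8 drop to single bonds, and C2-C4 rises to a double bond.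

Here is what someone working blind from the structures would say. The forecaster reasoned that the methoxy group on C4 would feed electron density into the ring and make C7 the most nucleophilic carbon. It reasoned that C6 would be the electrophilic end of the carbonyl group. The forecaster expected that the meta pairing would be the best electronic pairing, while the para pairing should cost noticeably more. The forecaster judged that the flexible chain on C6 would give the endo arrangement little help, and exo should be cheaper than endo within a pairing. The forecaster expected that exo meta would have the lowest barrier, endo meta the next, then exo para, and endo para the highest.

Unless something else is named, barriers are counted from the separated molecules and given in electronic energy, in the gas phase, at ωB97M-V/def2-TZVP//B3LYP-D3(BJ)/def2-SVP. As for the four barriers, the blind forecast that the barriers would rise in the order the exo meta path, the endo meta path, the exo para path and the endo para path holds as far as the calculation tells them apart: in rising order of the barrier in electronic energy above the separated molecules at ωB97M-V/def2-TZVP//B3LYP-D3(BJ)/def2-SVP in the gas phase: the exo meta path, 16.2 kcal/mol, and the endo meta path, 17.2 kcal/mol, about the same; the exo para path, 22.6 kcal/mol, and the endo para path, 23.6 kcal/mol, about the same.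

Inside the meta pairing, the barrier in electronic energy above the separated molecules at ωB97M-V/def2-TZVP//B3LYP-D3(BJ)/def2-SVP in the gas phase of the exo meta path and that of the endo meta path lie 1.0 kcal/mol apart, which counts as about the same. The exo meta path and the endo meta path lie too close to name a winner. Stay with the two exo paths for a moment: the barrier in electronic energy above the separated molecules at ωB97M-V/def2-TZVP//B3LYP-D3(BJ)/def2-SVP in the gas phase of the exo meta path lies 6.4 kcal/mol below that of the exo para path. Now set the exo meta path beside the endo para path: the barrier in electronic energy above the separated molecules at ωB97M-V/def2-TZVP//B3LYP-D3(BJ)/def2-SVP in the gas phase of the exo meta path lies 7.4 kcal/mol below that of the endo para path.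

Next, the transition states. For what comes now, by bond order is meant the Wiberg bond order in the IAO basis, by charge the IAO charge, at B3LYP-D3(BJ)/def2-SVP. On all four paths the reacting atoms form a ring of six atoms, and the transition state is central in all four paths.

How far have the new bonds come? On average the two forming bonds stand at 52% of their change in bond order at the transition state of the exo para path, and on average the two forming bonds stand at 53% of their change in bond order at the transition state of the exo meta path. On average the two forming bonds stand at 52% of their change in bond order at the transition state of the endo para path, and on average the two forming bonds stand at 51% of their change in bond order at the transition state of the endo meta path.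

Then take the two bonds one at a time. C8-C6 is further along than C7-O3 at the transition state of the exo para path, and at the transition state of the endo para path, C8-C6 is further along than C7-O3. For the meta pairing, at the transition state of the endo meta path, C8-O3 is less advanced than C7-C6, and at the transition state of the exo meta path, C8-O3 is less advanced than C7-C6. The para pairing comes to a synchronicity of 0.73 at the transition state of the exo para path and a synchronicity of 0.74 at the transition state of the endo para path. For the meta pairing the figures are a synchronicity of 0.73 at the transition state of the endo meta path and a synchronicity of 0.70 at the transition state of the exo meta path.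

The charges on the ring ends come next. The exo para path has 0.04 e on C8 at the transition state of the exo para path and 0.13 e on C7. The exo meta path has 0.00 e on C7 at the transition state of the exo meta path and 0.18 e on C8. At the aldehyde end, the exo para path has 0.13 e on C6 at the transition state of the exo para path and -0.52 e on O3. The exo meta path has 0.15 e on C6 at the transition state of the exo meta path and -0.54 e on O3.

For comparison, the calculation also offers a barrier of 14.6 kcal/mol in electronic energy above the separated molecules at B3LYP-D3(BJ)/def2-SVP in the gas phase on the exo meta path and a barrier of 15.2 kcal/mol in electronic energy above the separated molecules at B3LYP-D3(BJ)/def2-SVP in the gas phase on the endo meta path. Their para counterparts are a barrier of 19.5 kcal/mol in electronic energy above the separated molecules at B3LYP-D3(BJ)/def2-SVP in the gas phase on the exo para path and a barrier of 21.4 kcal/mol in electronic energy above the separated molecules at B3LYP-D3(BJ)/def2-SVP in the gas phase on the endo para path.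

For the reaction energies, in rising order of the reaction energy in electronic energy between the separate, relaxed molecules of the two sides at ωB97M-V/def2-TZVP//B3LYP-D3(BJ)/def2-SVP in the gas phase: the endo para path, -5.8 kcal/mol, and the exo para path, -5.8 kcal/mol, and the endo meta path, -5.3 kcal/mol, and the exo meta path, -5.3 kcal/mol, about the same.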